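In `FC(F)(F)[N+:3]([CH-:6][CH:2]=[CH2:8])=[CH2:4]>>FC(F)(F)[N:3]1[CH:6]=[CH:2][CH2:8][CH2:4]1`, a trifluoromethyl group sits on N3, the atom bonded to both C4 and C6. The reactant is an open-chain species, neutral overall, with two formal charges. N3 is positive and is joined by a double bond to C4, a methylene end. C6 is negative, bears one hydrogen, and has a vinyl group as its only carbon substituent; that group consists of C2 and the terminal methylene carbon C8. The atoms C4, N3, C6, C2 and C8 make up a chain of five atoms with a methylene carbon at each end. The two ends join as C4-C8 forms, a new carbon-carbon single bond. In the same step, N3-C4 drops to a single bond, C2-C8 drops to a single bond, and C6-C2 rises to a double bond. The product is a five-membered ring of four carbons and one nitrogen. N3 is now neutral with three single bonds, and C4 and C8 are each a ring methylene carbon.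

For this reaction's class there is a card (the numbers of one class's reactions, counted together), made from 35 reactions that we computed ourselves; as drawn, each is a 1,5-electrocyclisation of a C-vinyl azomethine ylide; all of them start from an azomethine ylide with a CH2 end, a vinyl group as the only group on its other carbon and a carbon group other than methyl on nitrogen. All energies here are electronic, at ωB97M-V/def2-TZVP//B3LYP-D3(BJ)/def2-SVP in the gas phase, and a barrier is measured from the minimum at the reactant end of the path. The barriers on the card centre on a median of 8.1 kcal/mol and, for eight of ten, stay between 7.6 kcal/mol and 9.4 kcal/mol. On its own members, one left out at a time, the card's estimate errs by 0.8 kcal/mol on the mean and stays within two kcal/mol for 89% of them. Left out in its turn, this reaction is given 8.1 kcal/mol. Computed for this reaction itself, the barrier is 4.7 kcal/mol. This barrier lies under the lower end of the span in which eight of ten of the card's barriers lie. At 3.4 kcal/mol too high, the estimate's miss is larger than the card's mean error of 0.8 kcal/mol. At the saddle point, the card has C4-C8 between 2.46 Å and 2.52 Å in eight of ten reactions and estimates 2.49 Å; calculated: 2.56 Å.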